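The question asks how high the barrier of the step `CC(C)(C)O/[C:2]([C:5](C)=[O:7])=[C:4](\C)[CH3:8]>>CC(C)(C)O/[C:2](=[C:5](\C)[OH:7])[C:4](C)=[CH2:8]` is, and what "the barrier" means for it. In the reactant, C2 carries the tert-butoxy group and a double bond to C4. C5 is joined to C2 and carries a methyl group and the carbonyl oxygen O7. C4 carries two methyl groups, and C8 is the one that bears H8. As drawn, the H8-O7 bond forms and the H8-C8 bond breaks. C8-C4 rises to a double bond, and so does C2-C5. C4-C2 drops to a single bond, and C5-O7 drops to a single bond. As drawn, from left to right, this step is a [1,5] sigmatropic shift of hydrogen from a methyl group, cis to the carbonyl group, to the oxygen of an enone or enal, giving a dienol.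

The forecaster reasoned that the carbonyl oxygen should make the hydrogen transfer slightly easier than a shift between carbons. It reasoned that twisting the tetrasubstituted alkene would add to the barrier. The forecaster argued that turning a carbonyl group into an enol hydroxyl group should cost energy. It thought that conjugation across the dienol would soften that cost, and it expected the product to lie above the reactant.

The setting, unless another is named: electronic energy, ωB97M-V/def2-TZVP//B3LYP-D3(BJ)/def2-SVP, the gas phase, with a barrier measured from the reactant at its lowest located minimum. For this saddle point the calculation finds a 29.9 kcal/mol barrier at ωB97M-V/def2-TZVP//B3LYP-D3(BJ)/def2-SVP in the gas phase, in electronic energy, above the reactant at its lowest located minimum. The blind forecast of 37.0 kcal/mol for the barrier in electronic energy above the reactant at its lowest located minimum at ωB97M-V/def2-TZVP//B3LYP-D3(BJ)/def2-SVP in the gas phase proved 7.1 kcal/mol too high.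

Zero-point energy is the energy of vibration that every structure keeps even at absolute zero. With that term included, the step shows a 27.2 kcal/mol barrier at ωB97M-V/def2-TZVP//B3LYP-D3(BJ)/def2-SVP in the gas phase, in electronic energy with zero-point energy, above the reactant at its lowest located minimum. Enthalpy comes next, with a 26.4 kcal/mol barrier at ωB97M-V/def2-TZVP//B3LYP-D3(BJ)/def2-SVP in the gas phase, in enthalpy, above the reactant at its lowest located minimum. The harmonic treatment of free energy yields a 28.7 kcal/mol barrier at ωB97M-V/def2-TZVP//B3LYP-D3(BJ)/def2-SVP in the gas phase, in free energy (harmonic, 1 atm), above the reactant at its lowest located minimum. The other standard state yields a 28.7 kcal/mol barrier at ωB97M-V/def2-TZVP//B3LYP-D3(BJ)/def2-SVP in the gas phase, in free energy (harmonic, 1 M), above the reactant at its lowest located minimum. Treating the low modes after Grimme leads to a 28.1 kcal/mol barrier at ωB97M-V/def2-TZVP//B3LYP-D3(BJ)/def2-SVP in the gas phase, in free energy (low modes after Grimme, 1 atm), above the reactant at its lowest located minimum. At the other standard state, that treatment leads to a 28.1 kcal/mol barrier at ωB97M-V/def2-TZVP//B3LYP-D3(BJ)/def2-SVP in the gas phase, in free energy (low modes after Grimme, 1 M), above the reactant at its lowest located minimum.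

The level of theory is the next thing to vary. One set of structures, the saddle point and the minima on both sides as optimised at B3LYP-D3(BJ)/def2-SVP, gives a barrier in electronic energy above the reactant at its lowest located minimum in the gas phase of 26.4 kcal/mol at B3LYP-D3(BJ)/def2-SVP, 30.2 kcal/mol at B3LYP/6-31G(d), 30.3 kcal/mol at B3LYP-D3(BJ)/6-31G(d), 28.6 kcal/mol at ωB97X-D/def2-SVP and 29.9 kcal/mol at ωB97M-V/def2-TZVP. Set against the level of the geometries, going from B3LYP-D3(BJ)/def2-SVP to B3LYP/6-31G(d)//B3LYP-D3(BJ)/def2-SVP, in electronic energy in the gas phase, raises the barrier, counted from the reactant at its lowest located minimum, by 3.8 kcal/mol. In the same comparison, going from B3LYP-D3(BJ)/def2-SVP to B3LYP-D3(BJ)/6-31G(d)//B3LYP-D3(BJ)/def2-SVP, in electronic energy in the gas phase, raises the barrier, counted from the reactant at its lowest located minimum, by 3.9 kcal/mol. Then, going from B3LYP-D3(BJ)/def2-SVP to ωB97X-D/def2-SVP//B3LYP-D3(BJ)/def2-SVP, in electronic energy in the gas phase, raises the barrier, counted from the reactant at its lowest located minimum, by 2.2 kcal/mol.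

Continuum solvent comes last. The barrier, counted from the reactant at its lowest located minimum, rises by 1.2 kcal/mol on the way from the gas phase into a conductor-like polarizable continuum model of acetonitrile, at B3LYP-D3(BJ)/def2-SVP, in electronic energy. With the other model of that solvent, the barrier, counted from the reactant at its lowest located minimum, rises by 1.1 kcal/mol on the way from the gas phase into the SMD (solvation model based on density) continuum model of acetonitrile, at B3LYP-D3(BJ)/def2-SVP, in electronic energy. Turning to the second solvent, the barrier, counted from the reactant at its lowest located minimum, moves by 0.6 kcal/mol on the way from the gas phase into a conductor-like polarizable continuum model of toluene, at B3LYP-D3(BJ)/def2-SVP, in electronic energy: the two values count as about the same. Then, the barrier, counted from the reactant at its lowest located minimum, moves by 0.7 kcal/mol on the way from the gas phase into the SMD (solvation model based on density) continuum model of toluene, at B3LYP-D3(BJ)/def2-SVP, in electronic energy: the two values count as about the same.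

The step ends in the dienol `C=C(C)/C(OC(C)(C)C)=C(/C)O`. It has an 11.4 kcal/mol reaction energy at ωB97M-V/def2-TZVP//B3LYP-D3(BJ)/def2-SVP in the gas phase, in electronic energy, between the minima at the two ends of the path. It shows an 11.4 kcal/mol reaction energy at ωB97M-V/def2-TZVP//B3LYP-D3(BJ)/def2-SVP in the gas phase, in electronic energy, between the reactant and the product, each at its lowest located minimum. It also shows an 11.9 kcal/mol reaction energy at B3LYP-D3(BJ)/def2-SVP in the gas phase, in electronic energy, between the minima at the two ends of the path. The blind forecast of 9.0 kcal/mol for the reaction energy in electronic energy between the reactant and the product, each at its lowest located minimum at ωB97M-V/def2-TZVP//B3LYP-D3(BJ)/def2-SVP in the gas phase proved 2.4 kcal/mol too low.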